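At the reactant end of the path, before any bond has started to change, two separate molecules are present with all their bonds as drawn, and the whole step can be read from their structures: `c1ccc([CH:1]=[N+:9]=[N-:7])cc1.COC(=O)[C:2]#[C:8]C(F)(F)F>>COC(=O)[C:2]1=[C:8](C(F)(F)F)[N:7]=[N:9][C@@H:1]1c1ccccc1`. As drawn, from left to right, this step is a 1,3-dipolar cycloaddition of a diazo compound to an alkyne.

The first molecule is phenyldiazomethane. Its carbon C1 carries one hydrogen and a phenyl group, and a double bond joins it to N9, the central nitrogen of the diazo unit. N9 bears the formal positive charge. The terminal nitrogen N7, doubly bonded to N9, bears the formal negative charge. The second molecule is an alkyne with two different ends. A triple bond joins C2 and C8, and neither of these carbons bears a hydrogen. C2 carries a methyl ester group, attached through its carbonyl carbon, and C8 carries a trifluoromethyl group.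

Two bonds form, and each joins one end of the diazo unit to one alkyne carbon. C1-C2 is a new bond between the carbon bearing the phenyl group and the carbon bearing the ester group. N7-C8 is a new bond between the terminal nitrogen and the carbon bearing the trifluoromethyl group. In the same step, C1-N9 drops to a single bond and C2-C8 drops to a double bond. N7-N9 is drawn as a double bond in both the reactant and the product, and the product carries neither of the two formal charges.

The product is a neutral five-membered ring that runs through C1, C2, C8, N7 and N9 in that order. C1 now has four different neighbours, namely the hydrogen, the phenyl group, C2 and N9, and it is drawn with one configuration. The ester group stays on C2 and the trifluoromethyl group stays on C8, so both groups sit on the ring double bond, with the phenyl group on the adjacent ring carbon C1. At the saddle point the reacting atoms C1, C2, C8, N7 and N9 form a ring of five atoms.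

Counted from the complex of the two partners, the energies are electronic, at B3LYP-D3(BJ)/def2-SVP in the gas phase; how far a bond has come is measured by the share made of its change in Wiberg bond order from end to end of the path. 11.8 kcal/mol is the barrier, -45.7 kcal/mol the reaction energy. At the saddle point C1-C2 measures 2.28 Å (bond order 0.26) and N7-C8 measures 2.22 Å (bond order 0.28). At the saddle point the two forming bonds have come 25% of their way on the mean; its class, 233 steps computed alike, has a median of 27%, with eight of ten from 23% to 30%: this step lies inside that span. Halved at the median of their reaction energies, -44.0 kcal/mol, these steps show a median of 25% at the saddle points of the more downhill half and of 28% in the other half: in this class the bonds have come less far at the saddle points of the more downhill steps; this step is of the more downhill half. Three classes, computed alike and ordered by their median reaction energies, each with that median and, behind it, the median of how far the bonds have come at its saddle points: this step's own class, 233 steps: -44.0 kcal/mol, 27%; 36 steps of the kind a transfer of two hydrogens from an amine borane to an imine: -19.1 kcal/mol, 38%; 143 steps of the kind a [2+2] cycloreversion of a beta-lactone to a ketene and a carbonyl compound: +25.4 kcal/mol, 62%.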